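The groups on and next to the reacting atoms can be read off the structures as drawn: `Fc1ccc([C:4]#[N+:9][O-:6])cc1.COC(=O)[C:7]#[C:3]C(F)(F)F>>COC(=O)[c:7]1[c:4](-c2ccc(F)cc2)[n:9][o:6][c:3]1C(F)(F)F`. As drawn, from left to right, this step is a 1,3-dipolar cycloaddition of a nitrile oxide to an alkyne. The nitrile oxide carries a para-fluorophenyl ring on C4, and C4 is triply bonded to N9. The formal positive charge stands on N9, and the formal negative charge stands on O6, the terminal atom of that unit. The second molecule on the left is an alkyne whose triple bond joins C7 and C3. A methyl ester group sits on C7, attached through its carbonyl carbon, and a trifluoromethyl group sits on C3. The right side holds one molecule, an isoxazole, whose five-membered ring contains the three atoms C4, N9 and O6 of the nitrile oxide and the two atoms C7 and C3 of the alkyne. Two bonds form. C4-C7 is a new bond, from the carbon bearing the aryl ring to the carbon bearing the ester group. O6-C3 is a new bond, from the oxygen to the carbon bearing the trifluoromethyl group. C4-N9 drops to a double bond, and C7-C3 drops to a double bond. No connection between atoms is gone on the product side. The formal charges on N9 and O6 have no counterpart in the product, which is drawn neutral at every atom.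

Everything here is at B3LYP-D3(BJ)/def2-SVP in the gas phase, the geometries and harmonic frequencies too; both reaction energies are differences between the separate, relaxed molecules of the two sides, product side less reactant side; in this class two molecules become one. This step's reaction energy: -84.5 kcal/mol in electronic energy, -80.4 kcal/mol with zero-point energy; the correction is +4.1 kcal/mol. Zero-point energy is what vibrations hold even at absolute zero; two molecules end as one, so free motion has turned into further vibrations, and the product side holds more zero-point energy. Class aside, over 22,029 computed steps in which two molecules become one, none larger than 28 non-hydrogen atoms, around a median of +4.5 kcal/mol, four in five of the corrections lie from +3.4 kcal/mol to +5.6 kcal/mol; for a step whose class is not counted, that gives: electronic reaction energy plus 4.5 kcal/mol, margin 1.1 kcal/mol. That margin comes from the classes counted, most of them cycloadditions, and holds less often outside them. The 231 steps counted for this class have their median correction at +4.7 kcal/mol, and four in five of the corrections lie between +3.9 kcal/mol and +5.1 kcal/mol; this step lies inside that range. The class's rule gives a further step's reaction energy with zero-point energy as its electronic reaction energy plus 4.7 kcal/mol, give or take 0.8 kcal/mol (how far that range reaches from its median); the two margins come from how far the corrections scatter; the error of the level itself is in neither. For this step the coarser estimate is -80.0 kcal/mol, the computed value -80.4 kcal/mol: 0.4 kcal/mol away, inside the coarser rule's margin of 1.1 kcal/mol. With the class's median instead, -84.5 kcal/mol plus 4.7 kcal/mol makes -79.8 kcal/mol, 0.6 kcal/mol away from the computed -80.4 kcal/mol, inside the class's margin of 0.8 kcal/mol; the nearer estimate is the coarser one.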